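`CN1[CH2:5][C:2](c2cc(F)cc(F)c2)=[C:8](C)[CH2:6]1`

The question is how high the barrier of the step drawn below lies, from where it is counted and at which level. The ring nitrogen carries a methyl group and is bonded to C5 and C6, the two saturated ring carbons. C5 holds H5 and C6 holds H6. Next to C5 stands C2, which bears the difluorophenyl group; next to C6 stands C8, which bears a methyl group. C2 and C8 are joined by the ring's double bond. The step as drawn is `CN1[CH2:5][C:2](c2cc(F)cc(F)c2)=[C:8](C)[CH2:6]1>>Cn1[cH:5][c:2](-c2cc(F)cc(F)c2)[c:8](C)[cH:6]1.[H][H]`. As drawn, from left to right, this step is a loss of dihydrogen from a five-membered ring (a 1,4-elimination across the ring).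

Read from the drawing, H5-C5 and C6-H6 break, and H5-H6 forms as a new bond. C5-C2 and C8-C6 gain double-bond character, and C2-C8 drops to a single bond.

The forecaster reasoned that breaking two strong carbon-hydrogen bonds at once would be costly while the hydrogen-hydrogen bond was only partly made. The forecaster judged that a pyrrole ring would bring less stabilisation than a six-membered carbocycle, so it expected a slow step. The forecaster reasoned that trading two carbon-hydrogen bonds for one hydrogen-hydrogen bond and one further ring carbon-carbon pi interaction would leave the loss unpaid in electronic energy. It expected the step to end uphill.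

With the structures read, the height of the climb is the next question. What follows is electronic energy at ωB97M-V/def2-TZVP on geometries from B3LYP-D3(BJ)/def2-SVP in the gas phase wherever nothing else is named, with each barrier counted from the reactant at its lowest located minimum. For the saddle point, the calculation gives a barrier of 48.0 kcal/mol in electronic energy above the reactant at its lowest located minimum at ωB97M-V/def2-TZVP//B3LYP-D3(BJ)/def2-SVP in the gas phase. The blind forecast of 50.0 kcal/mol for the barrier in electronic energy above the reactant at its lowest located minimum at ωB97M-V/def2-TZVP//B3LYP-D3(BJ)/def2-SVP in the gas phase came out 2.0 kcal/mol too high, which counts as a hit.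

The same saddle point can also be counted from elsewhere. The path has a starting point of its own, and from it comes a barrier of 48.1 kcal/mol in electronic energy above the minimum at the reactant end of the path at ωB97M-V/def2-TZVP//B3LYP-D3(BJ)/def2-SVP in the gas phase.

Now the level of theory. On the geometries optimised at B3LYP-D3(BJ)/def2-SVP, the saddle point's and those of the minima on both sides, the barrier in electronic energy above the reactant at its lowest located minimum in the gas phase comes to 45.6 kcal/mol at B3LYP-D3(BJ)/def2-SVP, 46.4 kcal/mol at B3LYP-D3(BJ)/def2-TZVP, 44.7 kcal/mol at PBE0-D3(BJ)/def2-SVP and 48.0 kcal/mol at ωB97M-V/def2-TZVP. Going from B3LYP-D3(BJ)/def2-SVP to B3LYP-D3(BJ)/def2-TZVP//B3LYP-D3(BJ)/def2-SVP, in electronic energy in the gas phase, moves the barrier, counted from the reactant at its lowest located minimum, by 0.8 kcal/mol, which counts as about the same. Likewise, Going from B3LYP-D3(BJ)/def2-SVP to PBE0-D3(BJ)/def2-SVP//B3LYP-D3(BJ)/def2-SVP, in electronic energy in the gas phase, moves the barrier, counted from the reactant at its lowest located minimum, by 0.8 kcal/mol, which counts as about the same.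

There remains the place where the step leads. The step has a 5.9 kcal/mol reaction energy in electronic energy between the minima at the two ends of the path at ωB97M-V/def2-TZVP//B3LYP-D3(BJ)/def2-SVP in the gas phase. It also shows a 4.1 kcal/mol reaction energy in electronic energy between the minima at the two ends of the path at B3LYP-D3(BJ)/def2-SVP in the gas phase. The calculation adds a 7.6 kcal/mol reaction energy in electronic energy between the separate, relaxed molecules of the two sides at ωB97M-V/def2-TZVP//B3LYP-D3(BJ)/def2-SVP in the gas phase. The blind forecast of 6.0 kcal/mol for the reaction energy in electronic energy between the separate, relaxed molecules of the two sides at ωB97M-V/def2-TZVP//B3LYP-D3(BJ)/def2-SVP in the gas phase came out 1.6 kcal/mol too low, which counts as a hit.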